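Start with what sits where in this step: `CC(C)/[CH:4]=[CH:9]\[CH2:3][N:6]=[N+:1]=[N-:8]>>CC(C)[C@H:4]([CH:9]=[CH2:3])[N:8]=[N+:1]=[N-:6]`. On the left, C3 is a methylene carbon that carries the azide through N6, and its neighbour C9 is joined by a double bond to C4. What does C4 carry? An isopropyl group and one hydrogen. Now follow the azide chain: it runs from N6 through N1 to N8, and N8 is its free end. On the right, the isopropyl group is still on C4, but C4 now carries the azide as well, through N8, while C9 and C3 make up a terminal vinyl group. Which bonds change as drawn? N8-C4 forms and N6-C3 breaks. C3-C9 rises to a double bond, and C9-C4 drops to a single bond. Watch the labels here: the azide end that leaves carbon and the azide end that takes up carbon are two different nitrogens.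

The step drawn here, read from left to right, is a [3,3]-sigmatropic shift of an allylic azide (Winstein rearrangement).

You have one set of geometries: the saddle point and the minima on both sides were optimised at B3LYP-D3(BJ)/def2-SVP, and every other level you meet today is a single point on those geometries. So what is open? How high is the barrier, what is the reaction energy, and what number does each of the other levels give for them?

Here the level is B3LYP-D3(BJ)/def2-SVP in the gas phase, energies are told in electronic energy and a barrier is measured from the reactant at its lowest located minimum, save where something else is named. The calculation gives a barrier of 24.8 kcal/mol in electronic energy above the reactant at its lowest located minimum at B3LYP-D3(BJ)/def2-SVP in the gas phase. And between the two ends of the step? Here you have a reaction energy that comes to 0.6 kcal/mol in electronic energy between the reactant and the product, each at its lowest located minimum at B3LYP-D3(BJ)/def2-SVP in the gas phase.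

Take next the level that differs from the geometry's own only in its basis set. It yields a barrier of 23.0 kcal/mol in electronic energy above the reactant at its lowest located minimum at B3LYP-D3(BJ)/def2-TZVP//B3LYP-D3(BJ)/def2-SVP in the gas phase. Beside that stands a reaction energy that comes to 0.7 kcal/mol in electronic energy between the reactant and the product, each at its lowest located minimum at B3LYP-D3(BJ)/def2-TZVP//B3LYP-D3(BJ)/def2-SVP in the gas phase. Going from B3LYP-D3(BJ)/def2-SVP to B3LYP-D3(BJ)/def2-TZVP//B3LYP-D3(BJ)/def2-SVP, in electronic energy in the gas phase, lowers the barrier, counted from the reactant at its lowest located minimum, by 1.8 kcal/mol.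

Now keep the basis set of the geometry's own level and change the functional. What comes out? You get a barrier of 27.9 kcal/mol in electronic energy above the reactant at its lowest located minimum at PBE0-D3(BJ)/def2-SVP//B3LYP-D3(BJ)/def2-SVP in the gas phase. With it goes a reaction energy that comes to 0.7 kcal/mol in electronic energy between the reactant and the product, each at its lowest located minimum at PBE0-D3(BJ)/def2-SVP//B3LYP-D3(BJ)/def2-SVP in the gas phase. Going from B3LYP-D3(BJ)/def2-SVP to PBE0-D3(BJ)/def2-SVP//B3LYP-D3(BJ)/def2-SVP, in electronic energy in the gas phase, raises the barrier, counted from the reactant at its lowest located minimum, by 3.1 kcal/mol.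

One level remains, and it differs from the geometry's own in both functional and basis set. Here the calculation has a barrier of 26.8 kcal/mol in electronic energy above the reactant at its lowest located minimum at ωB97M-V/def2-TZVP//B3LYP-D3(BJ)/def2-SVP in the gas phase. Its partner is a reaction energy that comes to -0.1 kcal/mol in electronic energy between the reactant and the product, each at its lowest located minimum at ωB97M-V/def2-TZVP//B3LYP-D3(BJ)/def2-SVP in the gas phase. Going from B3LYP-D3(BJ)/def2-SVP to ωB97M-V/def2-TZVP//B3LYP-D3(BJ)/def2-SVP, in electronic energy in the gas phase, raises the barrier, counted from the reactant at its lowest located minimum, by 2.0 kcal/mol.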